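What happens in this step, `CC(C)O[c:8]1[n:5][n:6][cH:7][n:10][n:9]1.CO[C:2]#[CH:11]>>CO[C:2]1=[CH:11][C@@:8]2(OC(C)C)[N:5]=[N:6][C@@H:7]1[N:10]=[N:9]2`, and how far can the structures alone take me?

Seeing the two structures, the forecaster thought that the four ring nitrogens would make the six-membered ring strongly electron poor. It also thought that the methoxy group would make the alkyne electron rich. Before we follow that thought, let us name what we are looking at. As drawn, from left to right, this step is a Diels-Alder reaction of an azine with an alkyne. Partner A is `CC(C)O[c:8]1[n:5][n:6][cH:7][n:10][n:9]1`, which bears N5, N6, C7, C8, N9 and N10, and partner B is `[CH:11]#[C:2]OC`, which bears C2 and C11.

Now read the labels with care. C8 carries the isopropoxy group and C7 carries a hydrogen. Between them lie two pairs of nitrogens, N5 and N6 on one side, N9 and N10 on the other. C2 carries the methoxy group and C11 is the terminal carbon of the alkyne. Two bonds form, C8-C11 and C7-C2. The drawn product has C2 and C11 joined by a double bond, and it shows N5-N6 and N9-N10 as double bonds.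

Let us go back to the forecaster, who had only this to work from. The forecaster reasoned that the methoxy group on C2 would push electron density onto C11. C11 should then be the nucleophilic end of the alkyne and should bind more tightly at the transition state. C8-C11 was expected to be the shorter of the two forming bonds. C7-C2 was expected to stay long because positive charge on C2 would be stabilized by the methoxy oxygen.

The height of the barrier comes next in that reasoning. The forecaster reasoned that an alkyne would be a poor partner because its linear geometry would have to bend. It thought that the alkoxy group would make the ring a less eager partner. The methoxy group on the alkyne was expected to help in the other direction. Counting from the complex of the two partners was expected to remove much of the entropic cost. As for the look of the transition state, the forecaster judged that the forming bonds would still be long and that the ring distortion would be partial. It concluded that the transition state would be central.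

Now we can turn to the calculation. The path crosses a saddle point with a single imaginary frequency of 524i cm-1, and along the path the bonds change in one stage. Take the bond reaching C8 at that point: the optimised structure has C8-C11 at 2.22 Å at the transition state. The forecast of 2.15 Å for C8-C11 came out 0.07 Å too short, which counts as a hit. At the other pair of carbons, the same structure has C7-C2 at 2.09 Å. The forecast of 2.50 Å for C7-C2 came out 0.41 Å too long. The guess that C8-C11 would be the shorter of the two forming bonds does not hold: C7-C2 is the shorter. For scale, the far end of the path has C8-C11 at 1.50 Å at the product end of the path and C7-C2 at 1.49 Å.

Lengths tell only part of this, so let us look at the bonding too. By bond order is meant the Wiberg bond order in the IAO basis, by charge the IAO charge, at B3LYP-D3(BJ)/def2-SVP. The saddle point has a C8-C11 bond order of 0.28 at the transition state and a C7-C2 bond order of 0.34. Inside partner B it has a C11-C2 bond order of 2.35, and inside partner A the nitrogen pairs carry an N9-N10 bond order of 1.57 and an N5-N6 bond order of 1.62. How far have the forming bonds come? On average the two forming bonds stand at 31% of their change in bond order. The blind forecast that the transition state would be central does not hold: this is an early transition state.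

Between the frontier orbitals, the gap from the HOMO of partner A to the LUMO of partner B at B3LYP-D3(BJ)/def2-SVP, 7.8 eV, is larger than the gap from the HOMO of partner B to the LUMO of partner A at B3LYP-D3(BJ)/def2-SVP, 3.7 eV.

Last come the energies, and one convention first: what follows is free energy (low modes after Grimme, 1 M) at PBE0-D3(BJ)/def2-SVP on geometries from B3LYP-D3(BJ)/def2-SVP in the gas phase, with each barrier counted from the complex of the two partners, wherever nothing else is named. The cost of reshaping the two molecules can be read from one balance: the 18.4 kcal/mol of electronic energy to distort partner A, the 11.8 kcal/mol of electronic energy to distort partner B and the electronic interaction energy of -15.6 kcal/mol between them add up to the barrier of 14.6 kcal/mol in electronic energy above the separated molecules at B3LYP-D3(BJ)/def2-SVP in the gas phase. The step as a whole comes with a reaction energy that comes to -36.1 kcal/mol between the minima at the two ends of the path, in free energy (low modes after Grimme, 1 M) at PBE0-D3(BJ)/def2-SVP//B3LYP-D3(BJ)/def2-SVP in the gas phase. To get there, the pair has to pass a 20.6 kcal/mol barrier above the complex of the two partners, in free energy (low modes after Grimme, 1 M) at PBE0-D3(BJ)/def2-SVP//B3LYP-D3(BJ)/def2-SVP in the gas phase. The blind forecast of 22.5 kcal/mol for the barrier in free energy (low modes after Grimme, 1 M) above the complex of the two partners at PBE0-D3(BJ)/def2-SVP//B3LYP-D3(BJ)/def2-SVP in the gas phase came out 1.9 kcal/mol too high, which counts as a hit.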